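The 3-chlorophenyl member: `Clc1cccc([N:9]=[N+:7]=[N-:1])c1.C[C:5](C)=[CH2:3]>>C[C:5]1(C)[N:9](c2cccc(Cl)c2)[N:7]=[N:1][CH2:3]1`

The methyl member: `C[N:9]=[N+:7]=[N-:1].C[C:5](C)=[CH2:3]>>C[N:9]1[N:7]=[N:1][CH2:3][C:5]1(C)C`

The pair shown is made of two reactions of a single class: each time, from left to right as drawn, a 1,3-dipolar cycloaddition of an azide to an alkene.

One group separates the two structures: the substituent on N9 is a 3-chlorophenyl group in the 3-chlorophenyl member and a methyl group in the methyl member. The left-hand side of each reaction holds two separate molecules: an organic azide with the nitrogen chain N9, N7, N1, and an alkene with its double bond between C5 and C3. In the azide, N7 carries a formal positive charge and N1 a formal negative charge. The right-hand side holds one neutral molecule, a five-membered ring of N9, N7, N1, C3 and C5. Two bonds are new on that side: N9-C5 and N1-C3. The C5-C3 double bond drops to a single bond, the N9-N7 double bond drops to a single bond, and the formal charges are gone. The changed group sits directly on N9, an atom whose bonds change: at the end of the azide chain on the left-hand side, and on the ring nitrogen bonded to C5 on the right-hand side. In the 3-chlorophenyl member, a carbon of the benzene ring is attached to N9, and the chlorine stands further off, two ring bonds from that carbon.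

Both reaction energies are defined alike: the difference between the separate, relaxed molecules of the two sides, with the left-hand side subtracted; only the medium changes; the reaction energies stay electronic and at B3LYP-D3(BJ)/def2-SVP; the four numbers rest on the structures optimised in the gas phase; lower means further towards the negative; at 1.0 kcal/mol or less apart, two reaction energies are too close to call.

For the reaction energy in the gas phase the calculation returns -26.0 kcal/mol for the 3-chlorophenyl member and -27.8 kcal/mol for the methyl member; the two differ by 1.8 kcal/mol, with the methyl member the lower.

In a conductor-like polarizable continuum model of toluene, -27.2 kcal/mol is computed as the reaction energy of the 3-chlorophenyl member, -28.8 kcal/mol as that of the methyl member: a difference of 1.6 kcal/mol, and the methyl member lies lower.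

The difference, the methyl member's reaction energy less the 3-chlorophenyl member's, is itself a reaction energy: that of a formal exchange, the methyl member's reaction run forwards and the 3-chlorophenyl member's run backwards.

The shifts from the gas phase to the conductor-like model of toluene are -1.2 kcal/mol (the 3-chlorophenyl member) and -1.0 kcal/mol (the methyl member); with its sign, the difference is -1.8 kcal/mol before and -1.6 kcal/mol after the change, 0.2 kcal/mol apart.

For this class the count runs over 837 pairs, which draw on 758 reactions: a pair's difference changes by a median of 0.3 kcal/mol, against 0.5 kcal/mol for a reaction energy alone, both as sizes; in eight pairs out of ten the change is 0.7 kcal/mol or less; ranking is possible in the gas phase for 574 pairs: in the conductor-like model of toluene the ranking comes out the same in 541, opposite in none, too close to call in 33; this pair was itself counted for the class.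

For a pair of the class that was not counted, carry the difference in the gas phase over unchanged; eight times out of ten the difference in the conductor-like model of toluene lies within 0.7 kcal/mol of that; of the 574 ranked pairs the ranking survives in 541; for a single reaction energy the median shift is 0.5 kcal/mol: above a difference's 0.3 kcal/mol, yet under twice that; the accuracy of the continuum model is not what these counts test.

Held against that rule, this pair's difference changes by 0.2 kcal/mol, within the rule's 0.7 kcal/mol; in the gas phase as in the conductor-like model of toluene, the lower reaction energy belongs to the methyl member.

How often such an estimate holds was counted on some computed cases of the class; for further cases it may hold less often.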